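I begin with the bonds that form and break, and I write the whole step out once: `C[C@H]([S@@+]([O-])c1ccc(Cl)cc1)[C:6](c1ccccc1)=[O:3].[RuH2:5]<-1<-2(<-[NH:4](CC[P]1(C)C)CC[P]2(C)C)<-[C-]#[O+]>>C[C@H]([S@@+]([O-])c1ccc(Cl)cc1)[C@H:6](c1ccccc1)[O-:3].[RuH+:5]<-1<-2(<-[C-]#[O+])<-[NH:4](CC[P]1(C)C)CC[P]2(C)C`. As drawn, C6-H5 forms while Ru5-H5 breaks. As drawn, the step is a hydride transfer from ruthenium to a carbonyl carbon, which gives an ion pair. An arrow in the drawing is a bond whose two electrons come from the ligand. Behind both energies and geometries stands OrbMol v2, a neural network potential.

What sits on the metal? The ligands on Ru5 at the start include carbon monoxide and an amine pincer with two dimethylphosphino arms. Each phosphino arm reaches back to N4 through an ethylene link, and each arm closes a chelate ring on Ru5. Ru5 also carries a second hydride beside H5. N4 carries H4, and I keep an eye on that hydrogen too. The partner is a ketone. C6 carries O3, a phenyl ring and a side chain that holds a methyl group and a chlorophenyl sulfoxide. In the end form of the drawing, C6 has become a new stereocentre, O3 carries a negative charge and the ruthenium fragment carries a positive one.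

The drawing leaves several things open, and I take them in turn. Do the two molecules begin apart? At the start the two molecules form one complex.

How far has H5 travelled at the saddle? At the transition state C6-H5 is 1.66 Å. Ru5-H5 stands at 1.75 Å at the transition state. At the saddle point the angle Ru5-H5-C6 comes to 140°. What has happened to the carbonyl group by then? O3-C6 is 1.25 Å at the saddle. Does H4 take part at that point? At the transition state O3···H4 comes to 1.94 Å. At the transition state N4-H4 stands at 1.03 Å. At the saddle point the angle N4-H4-O3 comes to 152°. And how does the pincer nitrogen sit on the metal? At the saddle point Ru5-N4 measures 2.19 Å.

Where do the two hydrogens finish? The drawing leaves it out, but at the end H5 is still held by Ru5 as well. At the end H4 is still on N4 and holds O3, and the two ions lie together as a pair. What about distances at the two minima? No bond lengths are given for the start and the end, as too few were checked.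

Now I turn to the energies. OrbMol v2 aims to copy ωB97M-V/def2-TZVPD, and a small network trained at that level on like steps corrected its electronic energies. Zero-point energy is missing from the electronic energies, while a hydrogen moves in this step. Numbers mean gas-phase electronic energy, counted from the first minimum. The step costs a climb of 6.4 kcal/mol to the saddle point. A single arrangement and conformer of the partners was followed, and a lower one may exist. The end lies at 0.0 kcal/mol against the start, which counts as level.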